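`CC(=O)N[c:2]1o[cH:4][cH:5][cH:9]1.C[N:3]=[O:8]>>CC(=O)N[C@@:2]12O[C@@H:4]([CH:5]=[CH:9]1)[O:8][N:3]2C`

`CC[c:2]1o[cH:4][cH:5][cH:9]1.C[N:3]=[O:8]>>CC[C@:2]12O[C@H:4]([CH:5]=[CH:9]1)[O:8][N:3]2C`

One class holds both reactions shown: taken from left to right as drawn, either one is a hetero-Diels-Alder reaction of a diene with a heterodienophile.

Both reactions start from the same small molecule and the same kind of ring. Each left-hand side holds two separate molecules. One is a five-membered ring of C2, C4, C5, C9 and one oxygen, with double bonds between C2 and C9 and between C5 and C4. The other has a methyl group on N3 and a double bond between N3 and O8. Each right-hand side holds one bridged molecule. In the acetamido member and the ethyl member alike, C2-N3 forms and C4-O8 forms. C2-C9 drops to a single bond, C5-C4 drops to a single bond and N3-O8 drops to a single bond, while C9-C5 rises to a double bond. No atoms bonded on the left-hand side come apart on the right-hand side. The one changed group sits on C2: the acetamido member carries an acetamido group there, joined through its nitrogen, and the ethyl member carries an ethyl group. On both sides of each reaction, that group stands directly on an atom whose bonds change. On the right-hand side, C2 holds that group, the ring oxygen, C9 and N3.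

Lower means further towards the negative; at 1.0 kcal/mol or less apart, two reaction energies are too close to call; only the medium changes; the reaction energies stay electronic and at B3LYP-D3(BJ)/def2-SVP; in the solvent model no structure is relaxed again: reactants and products stand as optimised in the gas phase; for both members the reaction energy is taken between the separate, relaxed molecules of the two sides, right-hand side less left-hand side.

The reaction energies in the gas phase are -4.9 kcal/mol (the acetamido member) and -3.8 kcal/mol (the ethyl member); the two differ by 1.1 kcal/mol, with the acetamido member the lower.

In a conductor-like polarizable continuum model of acetonitrile the acetamido member shows a reaction energy of -4.0 kcal/mol, the ethyl member one of -4.3 kcal/mol, 0.3 kcal/mol from each other: no lower member is named.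

The ethyl member's reaction energy less the acetamido member's equals the energy of an exchange on paper, in which the ethyl member's reaction runs forwards and the acetamido member's backwards.

From the gas phase to the conductor-like model of acetonitrile, +0.9 kcal/mol is the shift of the acetamido member's reaction energy and -0.5 kcal/mol that of the ethyl member's: the difference goes from +1.1 kcal/mol to -0.3 kcal/mol, a change of 1.4 kcal/mol.

Within the class (479 counted pairs from 470 reactions), a reaction energy shifts by 2.1 kcal/mol in the median, a difference by 0.6 kcal/mol (sizes only); eight in ten differences change by 1.3 kcal/mol at most; of 337 pairs with a lower member in the gas phase, that member is still the lower in the conductor-like model of acetonitrile in 318, the other one in 1, and the call is too close in 18; that count includes this pair.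

Looking ahead to the next pair of this class, no correction is applied: the difference in the gas phase is taken over in the conductor-like model of acetonitrile, and eight times out of ten that misses by 1.3 kcal/mol or less; of the 337 ranked pairs the ranking survives in 318; the 0.6 kcal/mol of a difference compares with 2.1 kcal/mol for a reaction energy on its own: at least double; the accuracy of the continuum model is not what these counts test.

This pair's own difference changes by 1.4 kcal/mol between the two settings, outside the rule's 1.3 kcal/mol; the acetamido member lies lower in the gas phase, while in the conductor-like model of acetonitrile no lower member can be named.

How often such an estimate holds was counted on some computed cases of the class; for further cases it may hold less often.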